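The bonds that have to be made and broken are those of the reaction `O=[c:2]1[o:7][c:9](-c2cccc(-c3ccccc3)c2)[n:4][s:1]1>>O=[C:2]=[O:7].c1ccc(-c2cccc([C:9]#[N+:4][S-:1])c2)cc1`. The step drawn here, read from left to right, is a loss of carbon dioxide from a 1,3,4-oxathiazol-2-one to a nitrile sulfide.

Two bonds break, C9-O7 and S1-C2, and no bond forms between atoms that are apart in the reactant. The reactant is a five-membered heterocycle whose ring runs S1, C2, O7, C9, N4 and back to S1. C2 is the carbonyl carbon of this ring: it carries an exocyclic oxygen through a double bond and has S1 as one ring neighbour and O7 as the other. C9 stands between O7 and N4 and carries the ring's one carbon substituent, an aryl group: a benzene ring attached to C9, with a phenyl ring at the position meta to that attachment. N4 and S1 bear no substituent, and each has two ring neighbours. The aryl group stays on C9 through the step, and none of its bonds is among those that change. All four bonds that change lie at C2 or C9, the two ring carbons.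

Breaking C9-O7 and S1-C2 opens the ring at two places and divides it into two fragments. One fragment holds C2, O7 and the exocyclic oxygen; C2-O7 rises to a double bond, and this fragment leaves as carbon dioxide. The other is an open chain of the aryl group, C9, N4 and S1, with C9-N4 drawn as a triple bond and S1 as the terminal atom. The drawing gives N4 a formal positive charge and S1 a formal negative charge, and the reactant as drawn has no formal charges.

Counted from the reactant at its lowest located minimum: electronic energies, gas phase, geometries from B3LYP-D3(BJ)/def2-SVP throughout. From B3LYP-D3(BJ)/def2-SVP to B3LYP-D3(BJ)/def2-TZVP this step's barrier goes from 33.6 kcal/mol to 32.9 kcal/mol: by -0.7 kcal/mol. Over 97 steps of the class, computed alike, that change has a median of -0.6 kcal/mol; its middle eight tenths run from -0.8 kcal/mol to -0.3 kcal/mol: this step lies inside that span. In eight of ten or more of these steps the class's median, added to the barrier at B3LYP-D3(BJ)/def2-SVP, gave the barrier at B3LYP-D3(BJ)/def2-TZVP to within 0.3 kcal/mol: on a next step of the class computed alike allow for that much. For this step too the sum came within the allowance: 33.0 kcal/mol, 0.1 kcal/mol from its barrier at B3LYP-D3(BJ)/def2-TZVP. With the geometries unchanged, a better level, ωB97M-V/def2-TZVP, gives this step a barrier of 41.2 kcal/mol.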